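`CC(C)(C)[N+:7](=[CH2:5])[O-:8].CC[C:2]#[CH:6]>>CC[C:2]1=[CH:6][O:8][N:7](C(C)(C)C)[CH2:5]1`

`CC(C)(C)[N+:7](=[CH2:5])[O-:8].COC[C:2]#[CH:6]>>COC[C:2]1=[CH:6][O:8][N:7](C(C)(C)C)[CH2:5]1`

Each of the two reactions drawn here, read from left to right, is a 1,3-dipolar cycloaddition of a nitrone to an alkyne.

Same in both reactions: the nitrone. Its N7 carries a tert-butyl group and a formal plus charge, with a double bond to the methylene carbon C5 and a single bond to O8, which carries the formal minus charge. The partner is a terminal alkyne each time, with a hydrogen on C6 and the varied group on C2. Two bonds form, identically in both: C5-C2 joins the nitrone's carbon to the substituted alkyne carbon, and O8-C6 joins the nitrone's oxygen to the alkyne carbon that bears the hydrogen. As drawn, no bond breaks outright. C5-N7 drops to a single bond, and C2-C6, triple in the alkyne, is a double bond in the product. The one change is the group on C2: the ethyl member has an ethyl group there, and the methoxymethyl member has a methylene carrying a methoxy group. That group sits directly on a reacting atom: C2 is one end of the new C5-C2 bond. Each product is a neutral five-membered ring of O8, N7, C5, C2 and C6, and it keeps the tert-butyl group on N7 and the varied group on C2.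

The geometries come from the gas phase for both media; electronic energy and the level B3LYP-D3(BJ)/def2-SVP apply to every barrier here; gaps of 1.0 kcal/mol or less are left uncalled; the zero of both barriers is the separated molecules.

In the gas phase the calculation gives 10.2 kcal/mol for the ethyl member and 6.6 kcal/mol for the methoxymethyl member; the gap is 3.6 kcal/mol, and the lower barrier is the methoxymethyl member's.

The barriers in a conductor-like polarizable continuum model of acetonitrile are 13.5 kcal/mol for the ethyl member and 10.3 kcal/mol for the methoxymethyl member, a gap of 3.2 kcal/mol with the methoxymethyl member as the lower.

Between the gas phase and the conductor-like model of acetonitrile the two barriers move by +3.3 kcal/mol (the ethyl member) and +3.7 kcal/mol (the methoxymethyl member); taken as the methoxymethyl member's barrier less the ethyl member's, the gap is -3.6 kcal/mol in the gas phase and -3.2 kcal/mol in the conductor-like model of acetonitrile, a move of 0.4 kcal/mol.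

For the 438 pairs counted in this class, which 420 reactions make up, a gap moves by 0.4 kcal/mol in the median where a barrier moves by 4.0 kcal/mol (sizes alone), and by 0.9 kcal/mol or less in eight pairs of ten; taken over the 285 pairs whose gap is called in the gas phase: the same order in the conductor-like model of acetonitrile in 244, the other order in 2, too close to call in 39; this pair is among those counted.

With a further pair of the class in view, take the gap in the gas phase as the estimate of the gap in the conductor-like model of acetonitrile, usually to within 0.9 kcal/mol; a barrier by itself moves by 4.0 kcal/mol in the median, at least twice as far as a gap (0.4 kcal/mol); these numbers are on the change of medium alone, not on how true the continuum model is.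

This pair's gap moves by 0.4 kcal/mol, within the allowance of 0.9 kcal/mol; the order of the two holds, with the methoxymethyl member the lower in the gas phase as in the conductor-like model of acetonitrile.

How often such an estimate holds was counted on some computed cases of the class; for further cases it may hold less often.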